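`C[C:9]1=[O+:5][N:4]=[C:3]([O-])[C@@H:1]1C`

Apart from the exocyclic oxygen, the atoms at which the bonds change in this case make up a ring of five: C1, C3, N4, O5 and C9. In the reactant `C[C:9]1=[O+:5][N:4]=[C:3]([O-])[C@@H:1]1C` they are the ring itself. C9 carries a methyl group and is drawn with a double bond to O5, which bears the formal positive charge. O5 is bonded to N4, N4 is drawn with a double bond to C3, and C3 carries the exocyclic oxygen with the formal negative charge. C1, the stereocentre with its own methyl group, closes the ring between C3 and C9. The product `C/[C:9]([O:5][N:4]=[C:3]=O)=[CH:1]\C` is an open chain in which O5 links an alkene carbon to a nitrogen that continues into a cumulated unit ending in oxygen.

Reading one drawing against the other gives the list of changes. C1-C3 breaks, and this is the only bond that is lost as drawn. C9-C1 rises to a double bond, as does the bond from C3 to the exocyclic oxygen. C9-O5 drops to a single bond. The formal charges of the reactant are gone in the product, and nothing new is attached anywhere, so the step is a ring opening within one molecule.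

Several matters are left open by the drawings. How high is the barrier? Where on the path does the transition state lie? How long is the breaking bond at successive points, and what is left of it at the product end? Does the opening pass through any halt on the way?

Two conventions are needed for the answers. For the energies, barriers are counted from the minimum at the reactant end of the path; unless something else is named they are given in electronic energy, in the gas phase, at B3LYP-D3(BJ)/def2-SVP. For the bonding, the bond orders are of Wiberg's kind, in the IAO basis.

On the course as a whole, the calculation finds that the path runs in one stage. The path is then followed from the reactant end, with attention on the bond between the stereocentre and the carbon bearing the negatively charged oxygen. The calculation gives that at 24% of the stretch of the path in which the bonds change the electronic energy at B3LYP-D3(BJ)/def2-SVP in the gas phase is 8.4 kcal/mol above the minimum at the reactant end of the path, with C1-C3 at 1.72 Å (bond order 0.74).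

How far along the path does this bond reach the middle of its change? The calculation finds that C1-C3 is half changed at 45% of the stretch of the path in which the bonds change. Where does the top of the profile lie? According to the calculation, the transition state comes at 50% of that stretch. Its character is stated in the same terms: judged by how far the bond changes have come, the transition state is central.

For the height of that top, the path's own profile yields a barrier in electronic energy above the minimum at the reactant end of the path at B3LYP-D3(BJ)/def2-SVP in the gas phase that comes to 14.1 kcal/mol. A single-point energy on the same geometries gives a barrier in electronic energy above the minimum at the reactant end of the path at ωB97M-V/def2-TZVP//B3LYP-D3(BJ)/def2-SVP in the gas phase that comes to 16.7 kcal/mol.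

What remains is the product end, where the separation of the two carbon atoms and the energy of the opened chain are the things to inspect: at 99% of the stretch of the path in which the bonds change the electronic energy at B3LYP-D3(BJ)/def2-SVP in the gas phase is 6.9 kcal/mol above the minimum at the reactant end of the path, with C1-C3 at 2.53 Å (bond order 0.05).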